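`C[C@@H:7]1[CH2:4][C:6]([N+](=O)[O-])=[N:8]1`

The step breaks C4-C7. C4-C6 rises to a double bond, N8-C7 rises to a double bond, and C6-N8 drops to a single bond. No bond forms between atoms that were unconnected in the reactant. The reactant is a four-membered ring with one nitrogen, `C[C@@H]1CC([N+](=O)[O-])=N1`, and the product is an open chain, `C=C(/N=C\C)[N+](=O)[O-]`. The whole change, with the reacting atoms labelled, is `C[C@@H:7]1[CH2:4][C:6]([N+](=O)[O-])=[N:8]1>>C/[CH:7]=[N:8]\[C:6]([N+](=O)[O-])=[CH2:4]`.

Both members carry a methyl group on C7, and they differ only in the group on C6. The nitro member has the nitrogen of that group bonded directly to C6. The cyanomethyl member, `C[C@@H:7]1[CH2:4][C:6](CC#N)=[N:8]1`, has a methylene between C6 and the cyano group. The varied group therefore stands on an atom that loses no neighbour but has both of its ring bonds changing order, and C6 is next to C4, one end of the bond that breaks.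

Three questions are open. What does this exchange do to the barrier? Does it reach C4 and C7, the two ends of the breaking bond? And where does each step end?

Unless something else is named, an energy here is an electronic energy at ωB97M-V/def2-TZVP on geometries from B3LYP-D3(BJ)/def2-SVP in the gas phase, and a barrier is counted from the reactant at its lowest located minimum. On the first question, going from the cyanomethyl member to the nitro member lowers the barrier in electronic energy above the reactant at its lowest located minimum at ωB97M-V/def2-TZVP//B3LYP-D3(BJ)/def2-SVP in the gas phase by 1.4 kcal/mol, from 42.0 kcal/mol to 40.6 kcal/mol.

The saddle points of the two members can now be examined separately, beginning with the atoms of C4-C7. The charges are IAO charges and the bond orders are of Wiberg's kind, in the IAO basis, at B3LYP-D3(BJ)/def2-SVP. What charge do C4 and C7 carry in each member as that bond breaks? The two members are about the same in the charge on C4 and the charge on C7, all at the transition state. Where along the path does each saddle point stand? In the calculation, the transition state is central in both members.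

Each path ends in the open chain, where C4-C6 and N8-C7 are drawn as double bonds. How do the two end points compare with their rings? The reaction energy in electronic energy between the separate, relaxed molecules of the two sides at ωB97M-V/def2-TZVP//B3LYP-D3(BJ)/def2-SVP in the gas phase for the nitro member, -4.0 kcal/mol, is lower than that for the cyanomethyl member, -1.9 kcal/mol.

How far does the difference between the two barriers hang on the method? The reader may set the figures above beside those from the method that produced the geometries. The barrier in electronic energy above the reactant at its lowest located minimum at B3LYP-D3(BJ)/def2-SVP in the gas phase for the cyanomethyl member, 38.5 kcal/mol, is higher than that for the nitro member, 36.9 kcal/mol.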